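Take the reaction as drawn, `[cH:6]1[cH:2][n:5][n:1][cH:4][n:10]1.CC(=O)O[CH:7]=[CH2:11]>>CC(=O)O[C@@H:7]1[C@@H:4]2[N:1]=[N:5][C@@H:2]([CH:6]=[N:10]2)[CH2:11]1`, and start with what sits on the atoms that react. One molecule is a six-membered ring with three nitrogens, N1, N5 and N10, and three carbons, C2, C4 and C6, each of these carbons bearing one hydrogen. What flanks C4? Two nitrogens, N1 and N10. What flanks C2? N5 on one side and C6 on the other. So these two carbons have different neighbours, and two routes through the ring link them: one by N5 and N1, the other by C6 and N10.

Now the other molecule. Its double bond joins C7 and C11. C7 carries one hydrogen and, through its oxygen, the acetoxy group; C11 is a methylene end.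

Which atoms meet? You can read that off the product: C4-C7 and C2-C11 are new bonds, so two bonds form. The carbon with the acetoxy group is joined to C4, the ring carbon between two nitrogens, and the methylene end is joined to C2.

What does the product look like? C2 and C4 are now bridgeheads, linked by three bridges of two atoms each: N5 and N1, C6 and N10, C11 and C7. Each ring of this bicycle has six members. All three nitrogens stay in the product, and nothing leaves in this step.

How high is the saddle point between the two partners?

No structure was relaxed in a solvent: each number there rests on single points at the gas-phase geometries and is set against the gas phase; energies are electronic, at B3LYP-D3(BJ)/def2-SVP, the barrier counted from the complex of the two partners; 0.5 kcal/mol or less counts as about the same. For this addition the calculation gives a barrier of 25.2 kcal/mol in the gas phase. Acetonitrile lowers the barrier by 1.9 kcal/mol in the conductor-like model and lowers it by 1.5 kcal/mol in SMD. Toluene lowers the barrier by 1.0 kcal/mol in the conductor-like model and leaves it unchanged to the tenth of a kcal/mol in SMD: the second counts as about the same as in the gas phase. In the conductor-like model the barrier comes out 0.9 kcal/mol lower in acetonitrile than in toluene. The acetoxy group stays on C7 throughout the step, with its own bonds untouched. By charge is meant the IAO charge. The labelled atoms are, as drawn, the six ring atoms and the two alkene carbons, and at them C2-C11 and C4-C7 form, N5-N1 and C6-N10 rise to double bonds, and C2-N5, N1-C4, C6-C2, C4-N10 and C11-C7 drop to single bonds. At the transition state the labelled atoms bear about as much charge, signs aside, as at the reactant end of the path. Of every 100 steps computed alike whose labelled atoms bear about as much charge, signs aside, at the transition state, acetonitrile in the conductor-like model lowers the barrier in 55, leaves it about the same in 33 and raises it in 12: this step is one of the 55 with the lower barrier; in SMD acetonitrile lowers this step's barrier.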